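`C[C:5](=O)[O:3]/[C:2](C)=[C:4](/C=O)[C:6](C(F)(F)F)=[O:8]`

The bonds to make and break lie at C5 in the reaction as drawn, `C[C:5](=O)[O:3]/[C:2](C)=[C:4](/C=O)[C:6](C(F)(F)F)=[O:8]>>C[C:5](=O)[O:8]/[C:6](C(F)(F)F)=[C:4](/C=O)[C:2](C)=[O:3]`: O8-C5 forms and O3-C5 breaks. The step drawn here, read from left to right, is a 1,5-shift of an acyl group between the two oxygens of an enol ester of a 1,3-dicarbonyl compound.

The reactant `C[C:5](=O)[O:3]/[C:2](C)=[C:4](/C=O)[C:6](=[O:8])C(F)(F)F` is an enol ester in which O3 links the acyl carbon C5 to the enol carbon C2. C5 bears a methyl group and a carbonyl oxygen; this oxygen carries no label and stands outside the list of changing bonds. C2 bears a second methyl group and is doubly bonded to C4. C4 carries a formyl group, which takes no part in the drawn change, and is singly bonded to C6, the carbon of a ketone. C6 bears a trifluoromethyl group and is doubly bonded to O8. Five atoms, O3, C2, C4, C6 and O8, lie along the chain that links the two oxygens.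

Across the step C5 keeps its methyl group and its carbonyl oxygen. Along the chain the drawn bond orders alternate: C2-O3 rises to a double bond, C4-C2 drops to a single bond, C6-C4 rises to a double bond, and O8-C6 drops to a single bond. The drawing gives the two end structures and says nothing of the sequence of these changes. New in the product `C[C:5](=O)[O:8]/[C:6](=[C:4](/C=O)[C:2](C)=[O:3])C(F)(F)F` is the enol ester at the other end of the chain: O8 now links C5 to C6, which bears the trifluoromethyl group and a double bond to C4, and C2, with its methyl group, is now a ketone carbon doubly bonded to O3.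

The geometries come from B3LYP-D3(BJ)/def2-SVP; the barriers, electronic energies in the gas phase, count from the reactant at its lowest located minimum. -0.4 kcal/mol: by so much this step's barrier moves from B3LYP-D3(BJ)/def2-SVP, 9.8 kcal/mol, to B3LYP-D3(BJ)/def2-TZVP, 9.4 kcal/mol. The class's own record, 160 steps computed alike: a median move of -0.1 kcal/mol, eight of ten from -0.5 kcal/mol to +0.7 kcal/mol: this step lies inside that span. A small median move, -0.1 kcal/mol: on a next step of this class computed alike allow for 0.8 kcal/mol around the barrier at B3LYP-D3(BJ)/def2-SVP with the median added: so near the sum came to the barrier at B3LYP-D3(BJ)/def2-TZVP in eight of ten or more of these steps. Tried on this step: 9.7 kcal/mol expected, 9.4 kcal/mol found at B3LYP-D3(BJ)/def2-TZVP: off by 0.3 kcal/mol, inside the allowance.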